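`C[C:6]#[N+:5][CH-:8]/[C:7](C)=[C:9](/c1ccccn1)[CH3:4]`

How does H4 get from the methyl group on C9 over to C6, and what does that do to the atoms between them?

Let us begin at the reactant end of the path, where every bond still stands as drawn. The reaction is `C[C:6]#[N+:5][CH-:8]/[C:7](C)=[C:9](/c1ccccn1)[CH3:4]>>C/[CH:6]=[N:5]/[CH:8]=[C:7](/C)[C:9](c1ccccn1)=[CH2:4]`.

The step drawn here, read from left to right, is a [1,6] shift of hydrogen from a methyl group, cis to the dipole on the far carbon of the vinyl group, to the nitrile carbon of a C-vinyl nitrile ylide, giving a 2-azatriene.

Read the left side atom by atom. C6 carries a methyl group and is triply bonded to N5, the nitrogen with the positive charge. N5 is joined to C8, the carbon with the negative charge. C8 is joined to C7, which carries a methyl group of its own and is double-bonded to C9. C9 holds a pyridine ring and also C4, the carbon of the methyl group that bears H4. The chain from the donating carbon to the receiving carbon therefore runs C4, C9, C7, C8, N5, C6.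

Now read the right side against it. The former H4 stands on C6, and C4 has become a methylene end. H4-C6 forms and H4-C4 breaks. Along the chain, C4-C9 rises to a double bond, C7-C8 rises to a double bond, and C9-C7 drops to a single bond. N5 keeps its link to C6, now as a double bond, and both formal charges are gone.

Two conventions will serve for everything from here on. What follows is electronic energy at B3LYP-D3(BJ)/def2-SVP in the gas phase, with each barrier counted from the minimum at the reactant end of the path, wherever nothing else is named. Also, by bond order is meant the Wiberg bond order in the IAO basis.

The path runs in one stage. How high is the barrier for this shift? The calculation finds a barrier that comes to 9.5 kcal/mol in electronic energy above the minimum at the reactant end of the path at B3LYP-D3(BJ)/def2-SVP in the gas phase. Beside it stands a barrier that comes to 12.8 kcal/mol in electronic energy above the minimum at the reactant end of the path at ωB97M-V/def2-TZVP//B3LYP-D3(BJ)/def2-SVP in the gas phase.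

Where does the transition state lie? The transition state is reached at 51% of the stretch of the path in which the bonds change. Look there at H4, between C4 and C6: the point at 51% of the stretch of the path in which the bonds change has an electronic energy at B3LYP-D3(BJ)/def2-SVP in the gas phase of 9.5 kcal/mol above the minimum at the reactant end of the path, with 1.45 Å for H4-C6 (bond order 0.37), 1.28 Å for H4-C4 (0.56).

Is this transition state early or late? Judged by how far the bond changes have come, the transition state is early.

Turn once more to H4 and its two carbons, C4 and C6: the point at 98% of the stretch of the path in which the bonds change has an electronic energy at B3LYP-D3(BJ)/def2-SVP in the gas phase of 6.0 kcal/mol below the minimum at the reactant end of the path, with 1.11 Å for H4-C6 (bond order 0.87), 2.01 Å for H4-C4 (0.04).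

At 98% of that stretch the path is not yet at its end: the energy there lies 16.0 kcal/mol above the minimum at the product end of the path. For the step as a whole, the calculation arrives at a -22.0 kcal/mol reaction energy in electronic energy between the minima at the two ends of the path at B3LYP-D3(BJ)/def2-SVP in the gas phase.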